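What can be read off the drawings before any number is asked for? The first partner, `NC1[CH2:4][CH:9]1[OH:5]`, is a ring of three carbons. C9 carries the hydroxyl group O5-H5, C4 is an unsubstituted methylene, and the third ring carbon bears an amino group and is joined to both C4 and C9. The second partner, `[H]/[N:3]=[CH:1]/C`, is an imine whose carbon C1 bears a methyl group and whose nitrogen N3 bears one hydrogen. The product is `C[CH:1]([NH2:3])[CH2:4]C(N)[CH:9]=[O:5]`, an open chain ending in an aldehyde.

Which bonds must change to get there? C4-C9 breaks and the small ring opens. C1-C4 forms and ties the two molecules into one chain. O5-H5 breaks, and N3-H5 forms on the imine nitrogen. C9-O5 rises to a double bond, while C1-N3 drops to a single bond. At the transition state the reacting atoms make up a ring of six atoms.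

What would one say from the structures alone? The forecaster reasoned that a single cyclic arrangement of the reacting atoms should let the whole event pass through one saddle in one continuous stage. It reasoned that opening the small ring and gaining a carbonyl group should pay for the lost imine double bond and hydroxyl bond. With nothing at hand to help the proton across, the forecaster expected a barrier of middling height. The forecaster thought that the costs of bond making and bond breaking were balanced, so that the saddle should lie about midway. For the hydrogen, it reasoned that the hydroxyl bond would have to stretch before the nitrogen could take the proton, so O5-H5 should change before N3-H5.

Two conventions have to be fixed before anything is weighed. Throughout, energies are given in electronic energy at B3LYP-D3(BJ)/def2-SVP in the gas phase, unless something else is named, and a barrier is counted from the complex of the two partners. For the bonds, the bond orders are of Wiberg's kind, in the IAO basis and the charges are IAO charges.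

Where do the proton and the two carbon-carbon bonds stand near the top of the climb? In the calculation, 26% into the stretch of the path in which the bonds change, the electronic energy at B3LYP-D3(BJ)/def2-SVP in the gas phase stands at 35.5 kcal/mol above the complex of the two partners; C1-C4 is 2.50 Å long (bond order 0.24), N3-H5 is 1.14 Å long (0.62), C4-C9 is 1.82 Å long (0.59), O5-H5 is 1.41 Å long (0.27). The saddle itself has to be located next: the transition state comes at 27% of the stretch of the path in which the bonds change. On its position, the blind forecast that the transition state would be central holds: judged by how far the bond changes have come, the transition state is central.

How high is that top? The path's own level yields a 35.6 kcal/mol barrier in electronic energy above the complex of the two partners at B3LYP-D3(BJ)/def2-SVP in the gas phase. A second level on the same geometry returns a 41.1 kcal/mol barrier in electronic energy above the complex of the two partners at ωB97M-V/def2-TZVP//B3LYP-D3(BJ)/def2-SVP in the gas phase. Against the path's own value, the blind forecast of 30.0 kcal/mol for the barrier in electronic energy above the complex of the two partners at B3LYP-D3(BJ)/def2-SVP in the gas phase came out 5.6 kcal/mol too low.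

What remains to be looked at beyond the saddle? The proton's two bonds and the ring bond are worth checking once more, and above all the distance from C1 to C4. On the product side, 73% into the stretch of the path in which the bonds change, the electronic energy at B3LYP-D3(BJ)/def2-SVP in the gas phase stands at 14.7 kcal/mol above the complex of the two partners; C1-C4 is 2.07 Å long (bond order 0.74), N3-H5 is 1.02 Å long (0.87), C4-C9 is 2.18 Å long (0.11), O5-H5 is 1.93 Å long (0.04).

Do the bonds change as one or in sequence? For the proton and the new carbon-carbon link the computed path is definite: along the path O5-H5 changes before C1-C4. The same question from the nitrogen's side has its answer too: along the path C1-C4 lags behind N3-H5. Between the two bonds to H5, the blind forecast that O5-H5 would change before N3-H5 along the path stays open: the calculation does not settle it. The forecast that the path would run in one stage holds: the path runs in one stage.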